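All four paths start from the same two molecules, the diene `CO/[CH:6]=[CH:1]/[CH:4]=[CH:7]/C` and the dienophile `O=C1OC[CH:9]=[CH:5]1`, a five-membered ring. C6 of the diene carries the methoxy group and C7 the methyl group. In the ring, C5 stands next to the carbonyl carbon, and C9 next to the methylene carbon that is bonded to the ring oxygen. Every path joins C6 and C7 to C5 and C9 and closes a new ring of six atoms. C1-C6 and C7-C4 drop to a single bond, C4-C1 rises to a double bond, and C5-C9 drops to a single bond.

The paths part at the pairing of these ends. Path 2, drawn as `CO/[CH:6]=[CH:1]/[CH:4]=[CH:7]/C.O=C1OC[CH:9]=[CH:5]1>>CO[C@@H:6]1[CH:1]=[CH:4][C@H:7](C)[C@H:5]2C(=O)OC[C@@H:9]12`, forms C7-C5 and C6-C9. Path 1 forms the same two bonds and ends at `CO[C@@H]1C=C[C@H](C)[C@@H]2C(=O)OC[C@@H]21`. Path 4, drawn as `CO/[CH:6]=[CH:1]/[CH:4]=[CH:7]/C.O=C1OC[CH:9]=[CH:5]1>>CO[C@@H:6]1[CH:1]=[CH:4][C@H:7](C)[C@H:9]2COC(=O)[C@@H:5]12`, forms C7-C9 and C6-C5. Path 3 forms those two bonds as well and ends at `CO[C@@H:6]1[CH:1]=[CH:4][C@H:7](C)[C@@H:9]2COC(=O)[C@@H:5]21`. Within each pairing the paths go by a different name: paths 2 and 4 are exo, paths 1 and 3 endo. In the exo transition states the rest of the dienophile's ring, the ring that holds C5 and C9, points away from the diene's two inner carbons, C4 and C1; in the endo ones it points towards them. In all four the reacting atoms form a ring of six atoms.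

Three questions stand open. How far have the two new bonds come at each transition state? Which of the four paths has the lowest barrier? Does the pairing of the ends or the exo and endo name separate the barriers?

By bond order is meant the Wiberg bond order in the IAO basis, by charge the IAO charge, at B3LYP-D3(BJ)/def2-SVP. Along the exo route to C7-C5 and C6-C9, C7-C5 stands at 35% of its change in bond order at the transition state of path 2, and C6-C9 stands at 41% of its change in bond order. On the exo route to C7-C9 and C6-C5, C7-C9 stands at 49% of its change in bond order at the transition state of path 4, and C6-C5 stands at 25% of its change in bond order. For the endo route to C7-C5 and C6-C9, the calculation has it that C7-C5 stands at 33% of its change in bond order at the transition state of path 1, and C6-C9 stands at 39% of its change in bond order. The endo route to C7-C9 and C6-C5 remains: C7-C9 stands at 50% of its change in bond order at the transition state of path 3, and C6-C5 stands at 25% of its change in bond order. In the computed structures, the transition state is early in all four paths.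

Now the heights. What follows is electronic energy at ωB97M-V/def2-TZVP on geometries from B3LYP-D3(BJ)/def2-SVP in the gas phase, with each barrier counted from the separated molecules, wherever nothing else is named. The four paths line up, in rising order of the barrier in electronic energy above the separated molecules at ωB97M-V/def2-TZVP//B3LYP-D3(BJ)/def2-SVP in the gas phase: path 3, 17.5 kcal/mol; path 4, 19.3 kcal/mol, and path 1, 19.8 kcal/mol, and path 2, 19.9 kcal/mol, about the same. For the two routes to C7-C9 and C6-C5, the barrier in electronic energy above the separated molecules at ωB97M-V/def2-TZVP//B3LYP-D3(BJ)/def2-SVP in the gas phase of path 4 lies 1.8 kcal/mol above that of path 3. Path 3 is favoured over path 4, of the paths computed. Beside this, the barrier in electronic energy above the separated molecules at ωB97M-V/def2-TZVP//B3LYP-D3(BJ)/def2-SVP in the gas phase of path 2 lies 2.4 kcal/mol above that of path 3. Likewise, the barrier in electronic energy above the separated molecules at ωB97M-V/def2-TZVP//B3LYP-D3(BJ)/def2-SVP in the gas phase of path 1 lies 2.3 kcal/mol above that of path 3. Across all four the calculation has a range of 2.4 kcal/mol between the lowest and the highest value of the barrier in electronic energy above the separated molecules at ωB97M-V/def2-TZVP//B3LYP-D3(BJ)/def2-SVP in the gas phase in the series.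

What separates the transition states? Take the new bonds of one path at a time. On the endo route to C7-C9 and C6-C5, C7-C9 is further along than C6-C5 at the transition state of path 3. On the exo route, at the transition state of path 4, C7-C9 is further along than C6-C5.

How is charge spread over the ends of the diene? At the methyl end the calculation finds, in rising order of the charge on C7 at the transition state: path 3, -0.12 e, and path 4, -0.12 e, about the same; path 1, -0.08 e, and path 2, -0.08 e, about the same. At the methoxy end the values run, in rising order of the charge on C6 at the transition state: path 1, 0.08 e, and path 2, 0.09 e, about the same; path 3, 0.12 e, and path 4, 0.12 e, about the same. On the ring carbons, the routes to C7-C5 and C6-C9 bring -0.22 e on C5 at the transition state of path 2 and -0.16 e on C9. Next to these stand -0.22 e on C5 at the transition state of path 1 and -0.16 e on C9. The routes to C7-C9 and C6-C5 bring -0.28 e on C5 at the transition state of path 4 and -0.13 e on C9. Next to these stand -0.27 e on C5 at the transition state of path 3 and -0.13 e on C9.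

How do the four products compare once relaxed? In rising order of the reaction energy in electronic energy between the separate, relaxed molecules of the two sides at ωB97M-V/def2-TZVP//B3LYP-D3(BJ)/def2-SVP in the gas phase: path 2, -38.4 kcal/mol, and path 4, -38.0 kcal/mol, about the same; path 3, -35.9 kcal/mol, and path 1, -35.4 kcal/mol, about the same.

A second set of heights remains. Path 2 has a barrier of 12.7 kcal/mol in electronic energy above the separated molecules at B3LYP-D3(BJ)/def2-SVP in the gas phase on path 2. Path 4 has a barrier of 11.3 kcal/mol in electronic energy above the separated molecules at B3LYP-D3(BJ)/def2-SVP in the gas phase on path 4. Path 1 has a barrier of 12.8 kcal/mol in electronic energy above the separated molecules at B3LYP-D3(BJ)/def2-SVP in the gas phase on path 1. Path 3 has a barrier of 10.4 kcal/mol in electronic energy above the separated molecules at B3LYP-D3(BJ)/def2-SVP in the gas phase on path 3.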